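In the reactant `C/[C:2](=[CH:5]/N)[C@H:9](C)[CH:8]=O` the aldehyde carbon C8 is bonded to C9, a stereocentre that also carries a methyl group and a hydrogen. C9 is joined to C2, which bears a methyl group of its own and is doubly bonded to C5. C5 carries the amino group and one hydrogen. In the product `C/[C:2]([C@@H:5](N)[CH:8]=O)=[CH:9]/C` the formyl group stands on C5, beside the amino group, and the double bond lies between C2 and C9. Two bonds are exchanged as drawn. C9-C8 breaks. C8-C5 forms. Within the three-carbon unit, C2-C5 drops to a single bond and C9-C2 rises to a double bond. The reacting atoms C8, C9, C2 and C5 form a ring of four atoms at the transition state, so the formyl carbon must bridge the two ends of the three-carbon unit as it moves across.

From the structures one would expect a single bridged transition state with no intermediate. The forecaster reasoned, mistakenly, that the amino group should make C5 a nucleophilic partner for the aldehyde carbon (the nucleophilic carbon of this enamine is in fact C2). It reasoned that the new contact would therefore develop before the old bond is largely severed. The forecaster thought that the carbonyl group could take up electron density and so ease the migration, yet it expected the shift of a carbon group in a neutral molecule to stay costly. The forecaster judged the two sides of the reaction to be roughly balanced in energy, so that the transition state should lie near the middle of the path.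

Following the path requires two conventions. On the energies, barriers are counted from the minimum at the reactant end of the path; unless something else is named they are given in electronic energy, in the gas phase, at B3LYP-D3(BJ)/def2-SVP. On the bonding, the charges are IAO charges and the bond orders are of Wiberg's kind, in the IAO basis.

The place to look at the reactant end is the pair of distances from C8 to its two partners: at 1% of the stretch of the path in which the bonds change the electronic energy at B3LYP-D3(BJ)/def2-SVP in the gas phase is 18.9 kcal/mol above the minimum at the reactant end of the path, with C8-C5 at 2.55 Å (bond order 0.06), C9-C8 at 1.59 Å (0.90). From there the same two distances are followed to the top of the profile, where the question is how the bonding of C8 is shared between C9 and C5. In the calculation, at 49% of that stretch the energy is 51.9 kcal/mol, with C8-C5 at 2.10 Å (bond order 0.33), C9-C8 at 2.14 Å (0.35). This point is the saddle point itself, and the climb comes out as a barrier of 51.9 kcal/mol in electronic energy above the minimum at the reactant end of the path at B3LYP-D3(BJ)/def2-SVP in the gas phase. A single-point energy on the same geometry yields a barrier of 55.2 kcal/mol in electronic energy above the minimum at the reactant end of the path at ωB97M-V/def2-TZVP//B3LYP-D3(BJ)/def2-SVP in the gas phase.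

As to the height, the blind forecast of 38.0 kcal/mol for the barrier in electronic energy above the minimum at the reactant end of the path at B3LYP-D3(BJ)/def2-SVP in the gas phase came out 13.9 kcal/mol too low. The blind forecast that the path would run in one stage holds: the path runs in one stage. Concerning the location of the saddle point, the forecast that the transition state would be central holds: judged by how far the bond changes have come, the transition state is central. What remains is the sequence of the two bonds to C8: the forecast that C8-C5 would change before C9-C8 along the path does not hold: along the path C8-C5 lags behind C9-C8.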